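I read the step as drawn: `C[C:9](C)=[N+:4]=[N-:7].FC(F)[C:3]#[CH:6]>>C[C:9]1(C)[N:4]=[N:7][C:3](C(F)F)=[CH:6]1`. Two methyl groups sit on C9. That carbon is doubly bonded to N4, which bears the formal plus charge. N7 stands at the end of that chain and bears the formal minus charge. Now the other molecule. C3 and C6 are the two alkyne carbons. C3 carries the difluoromethyl group. C6 carries one hydrogen. I match the ends as the drawing gives them: C9 meets C6, and N7 meets C3.

The step drawn here, read from left to right, is a 1,3-dipolar cycloaddition of a diazo compound to an alkyne.

I list the changes one by one. Two bonds form, C9-C6 and N7-C3. C9-N4 drops to a single bond. C6-C3 is drawn triple on the left and double on the right. N4 forms no new bond. The bonds to the fluorines and to the methyl carbons stay as drawn.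

The ring in the drawn product has five atoms. Going round it I meet C9, N4, N7, C3 and C6. C9 keeps its two methyl groups and now has single bonds to N4 and C6. C3 keeps the difluoromethyl group and stands next to N7. C6 keeps its hydrogen. That is the map of the atoms, and I am done with the drawing. Height and position remain open, and for those I turn to the calculation.

What follows is electronic energy at B3LYP-D3(BJ)/def2-SVP in the gas phase, with each barrier counted from the complex of the two partners, wherever nothing else is named. The bond orders are of Wiberg's kind, in the IAO basis and the charges are IAO charges.

In the calculation I keep my eye on two pairs of atoms along the path: C9 with C6, and N7 with C3. 1% of the way along the stretch of the path in which the bonds change, the electronic energy at B3LYP-D3(BJ)/def2-SVP in the gas phase lies 6.7 kcal/mol above the complex of the two partners; C9-C6 measures 2.63 Å (bond order 0.06), N7-C3 measures 2.70 Å (0.05).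

How high is the barrier? The calculation gives a 12.0 kcal/mol barrier in electronic energy above the complex of the two partners at B3LYP-D3(BJ)/def2-SVP in the gas phase. Beside it stands a 12.4 kcal/mol barrier in electronic energy above the complex of the two partners at ωB97M-V/def2-TZVP//B3LYP-D3(BJ)/def2-SVP in the gas phase.

Where does the transition state lie? 30% of the stretch of the path in which the bonds change lies before the transition state.

How far has the bond order changed there? At the transition state the two forming bonds stand, on average, at 23% of their change in bond order; under 40% counts as early and over 60% as late, so it is early; the per cent of the stretch measures something else, the place on the way.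

The path runs in one stage.

I go back to the computed C9-C6 and N7-C3. 49% of the way along the stretch of the path in which the bonds change, the electronic energy at B3LYP-D3(BJ)/def2-SVP in the gas phase lies 5.9 kcal/mol above the complex of the two partners; C9-C6 measures 1.99 Å (bond order 0.59), N7-C3 measures 2.21 Å (0.43).

The point at 49% of that stretch is not the path's end: its energy stands 59.3 kcal/mol above the minimum at the product end of the path. For the computed step I write down a reaction energy that comes to -53.4 kcal/mol in electronic energy between the minima at the two ends of the path at B3LYP-D3(BJ)/def2-SVP in the gas phase.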